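`C[S@@:6]([CH2:1][CH3:5])=[N:4]S(=O)(=O)c1ccoc1`

Sulfur S6 carries a methyl group and an ethyl group and stands double-bonded to N4, and N4 carries a sulfonyl group that ends in a furan ring, in the reaction as drawn: `C[S@@:6]([CH2:1][CH3:5])=[N:4]S(=O)(=O)c1ccoc1>>[CH2:5]=[CH2:1].C[S:6][NH:4]S(=O)(=O)c1ccoc1`. The step drawn here, read from left to right, is a syn elimination of a sulfilimine over five centres, the nitrogen taking the beta hydrogen, giving an alkene and a sulfenamide.

Which atoms does the ethyl group offer? C1 is its methylene carbon, bonded to S6, and C5 is its methyl carbon, which holds H5 among its three hydrogens.

Where does H5 go? H5 passes from C5 to N4: H5-C5 breaks and H5-N4 forms. N4 then carries the former H5, S6 and the sulfonyl sulfur.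

What becomes of the carbon chain? C1-S6 breaks, and C5-C1 rises to a double bond. Ethene `[CH2:5]=[CH2:1]` is one product, with C1 and C5 as its two methylene ends.

What does sulfur carry in the other product? In `C[S:6][NH:4]S(=O)(=O)c1ccoc1` S6 has two neighbours, the methyl carbon and N4, each joined by a single bond. The stereocentre drawn at S6 in the reactant is gone.

Every barrier is taken from the reactant at its lowest located minimum; the level is B3LYP-D3(BJ)/def2-SVP throughout, and the kind of energy is electronic; a solvent model enters by single points alone, on the geometries optimised in the gas phase. This step has a barrier of 22.4 kcal/mol in the gas phase and one of 25.1 kcal/mol in a conductor-like polarizable continuum model of toluene: a change of +2.7 kcal/mol. Looking at all 75 counted steps of this class, the shift of the barrier has +1.7 kcal/mol as its median and +0.7 kcal/mol to +2.5 kcal/mol as the span of eight in ten; this step, itself counted, lies above that span. For a further step that belongs to this class, the estimate of the barrier in the conductor-like model of toluene is the value in the gas phase plus 1.7 kcal/mol, plus or minus 1.0 kcal/mol, the farthest that the span runs from its median; the margin takes up the spread of the shift: how near a continuum model comes to a real solvent is another matter; at 1.0 kcal/mol the margin is over half of the median's 1.7 kcal/mol: the rule says which way the barrier shifts rather than how far. Worked through for this step, 22.4 kcal/mol plus 1.7 kcal/mol equals 24.1 kcal/mol; the calculation in the conductor-like model of toluene gives 25.1 kcal/mol, so that 1.0 kcal/mol lies between the two, inside the margin; the barrier in the gas phase, left as it is, lies 2.7 kcal/mol from the value computed in the conductor-like model of toluene; a step past the span's end nearer the median may still be inside the margin, which goes by the longer side. B3LYP-D3(BJ)/def2-SVP puts this step's gas-phase barrier too low: on the same geometries ωB97M-V/def2-TZVP gives 34.6 kcal/mol.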